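`C[NH:10][CH:1]([OH:7])[C:2](=O)[CH:8]=[O:6]`

The bonds to be made and broken, O6-H7 as the new one and O7-H7 and C2-C1 as those lost, are read from the reaction `C[NH:10][CH:1]([OH:7])[C:2](=O)[CH:8]=[O:6]>>O=[C:2]=[CH:8][OH:6].C[NH:10][CH:1]=[O:7]`. This step is classed by the bonds that change in it: a hydrogen-oxygen bond forms, a carbon-carbon bond breaks, a hydrogen-oxygen bond breaks, a carbon-carbon single bond becomes a double bond, a carbon-oxygen single bond becomes a double bond and a carbon-oxygen double bond becomes a single bond; the other members are steps that start from one molecule, taken from two public data sets and computed anew, that share this pattern. Of a structure only the changing bonds, and which of them have an atom in common, decide on membership; 10 non-hydrogen atoms is the largest member's size. The reactant is a chain of three carbons. C1 carries the hydroxy group O7-H7, a methylamino group through N10, and one hydrogen. Its neighbour C2 is a ketone carbon, and C8, at the far end of the chain, is an aldehyde carbon that bears one hydrogen and is double-bonded to O6. The one molecule gives two in this step, parted at C2-C1. H7 passes from O7 to the aldehyde oxygen O6. C1-O7 rises to a double bond, and C8-C2 rises to a double bond while C8-O6 drops to a single bond. At the saddle point six of the seven named atoms form a ring, and the remaining one lies outside it. One product is a formamide: C1 now bears O7 as its carbonyl oxygen, N10 and its hydrogen. The other is a ketene, with C2 as its central carbon and the new hydroxy group O6-H7 on C8. Both barriers are electronic energies in the gas phase, counted from the minimum at the reactant end of the path, on geometries from B3LYP-D3(BJ)/def2-SVP. From B3LYP/def2-SVP to B3LYP-D3(BJ)/def2-SVP this step's barrier goes from 31.1 kcal/mol to 30.8 kcal/mol: by -0.3 kcal/mol. That move has a median of -0.5 kcal/mol in its class (36 steps computed alike) and runs from -0.8 kcal/mol to 0.0 kcal/mol in eight of ten: this step lies inside that span. The class's median move is small, -0.5 kcal/mol, so it is the allowance that counts; for a next step computed alike expect the barrier at B3LYP-D3(BJ)/def2-SVP within 0.5 kcal/mol of its barrier at B3LYP/def2-SVP plus the class's median: of the steps counted, eight of ten or more bear that out. With nothing added this step's barrier at B3LYP/def2-SVP lies 0.3 kcal/mol from the one at B3LYP-D3(BJ)/def2-SVP; the class's median brings it to 30.6 kcal/mol, which is 0.2 kcal/mol off: within the allowance. The 36 steps counted include this step.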